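`CCO[C:6]1=[C:7](C)[C@H:9]2CC[C@@H:8]1[C:1]2=[O:5]`

A: An ethoxy group sits on C6 and a methyl group on C7, and a double bond joins these two carbons. C6 is bonded to C8 and C7 to C9. Two methylene groups link C8 to C9, and both of those carbons also carry the carbonyl carbon C1, which holds O5.

B: What does the step do with that skeleton?

A: Drawn out, it runs `CCO[C:6]1=[C:7](C)[C@H:9]2CC[C@@H:8]1[C:1]2=[O:5]>>CCO[C:6]1=[CH:8]CC[CH:9]=[C:7]1C.[C-:1]#[O+:5]`.

B: Name it.

A: As drawn, from left to right, this step is a cheletropic loss of carbon monoxide from a cyclic ketone to a diene.

B: Which bonds are involved?

A: C9-C1 and C8-C1 break, and C1 leaves with O5 as carbon monoxide. As drawn, C1-O5 goes from a double bond to a triple bond. C9-C7 and C6-C8 each rise to a double bond, and C7-C6 drops to a single bond. The organic product keeps a six-membered carbon ring.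

B: What would one expect from the structures alone?

A: The forecaster reasoned that the compact cage gives up its one-carbon bridge and yields a conjugated diene and a very stable small molecule. It argued that the triple bond of carbon monoxide and the new double bond should pay for the two broken single bonds. The forecaster concluded that the reaction should run clearly downhill.

B: And the barrier on the way there?

A: The forecaster judged the orbital picture to be favorable. It reasoned that the original double bond should donate into the vacancy developing at the bridgeheads. The forecaster expected the ethoxy and methyl groups to strengthen that donation and to lower the barrier.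

B: Then let us have the energy of the saddle point.

A: The level is ωB97M-V/def2-TZVP//B3LYP-D3(BJ)/def2-SVP in the gas phase and the energies are given in electronic energy, unless something else is named; a barrier is counted from the reactant at its lowest located minimum. The calculation finds a barrier in electronic energy above the reactant at its lowest located minimum at ωB97M-V/def2-TZVP//B3LYP-D3(BJ)/def2-SVP in the gas phase that comes to 38.0 kcal/mol.

B: The blind forecast of 24.0 kcal/mol for the barrier in electronic energy above the reactant at its lowest located minimum at ωB97M-V/def2-TZVP//B3LYP-D3(BJ)/def2-SVP in the gas phase came out 14.0 kcal/mol too low. What do other functionals and basis sets make of the same geometries?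

A: Side by side, the barrier in electronic energy above the reactant at its lowest located minimum in the gas phase, always with the saddle point and the minima on both sides as optimised at B3LYP-D3(BJ)/def2-SVP, comes to 34.1 kcal/mol at B3LYP-D3(BJ)/def2-SVP, 35.4 kcal/mol at M06-2X/6-311+G(d,p), 36.1 kcal/mol at M06-2X/6-31G(d), 35.4 kcal/mol at M06-2X/def2-TZVP and 38.0 kcal/mol at ωB97M-V/def2-TZVP.

B: Take those against the geometry's own level, one at a time.

A: In electronic energy in the gas phase, the change from B3LYP-D3(BJ)/def2-SVP to M06-2X/6-311+G(d,p)//B3LYP-D3(BJ)/def2-SVP raises the barrier, counted from the reactant at its lowest located minimum, by 1.3 kcal/mol.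

B: The next one?

A: In electronic energy in the gas phase, the change from B3LYP-D3(BJ)/def2-SVP to M06-2X/6-31G(d)//B3LYP-D3(BJ)/def2-SVP raises the barrier, counted from the reactant at its lowest located minimum, by 2.0 kcal/mol.

B: And the last?

A: In electronic energy in the gas phase, the change from B3LYP-D3(BJ)/def2-SVP to M06-2X/def2-TZVP//B3LYP-D3(BJ)/def2-SVP raises the barrier, counted from the reactant at its lowest located minimum, by 1.3 kcal/mol.

B: What happens once a continuum surrounds the molecule?

A: Going from the gas phase to a conductor-like polarizable continuum model of acetonitrile at B3LYP-D3(BJ)/def2-SVP, in electronic energy, raises the barrier, counted from the reactant at its lowest located minimum, by 1.8 kcal/mol.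

B: Is there a second model for that solvent?

A: Going from the gas phase to the SMD (solvation model based on density) continuum model of acetonitrile at B3LYP-D3(BJ)/def2-SVP, in electronic energy, raises the barrier, counted from the reactant at its lowest located minimum, by 2.8 kcal/mol.

B: And a second solvent?

A: Going from the gas phase to the SMD (solvation model based on density) continuum model of toluene at B3LYP-D3(BJ)/def2-SVP, in electronic energy, raises the barrier, counted from the reactant at its lowest located minimum, by 2.1 kcal/mol.

B: Where does the step lead?

A: The path ends with a 3.9 kcal/mol reaction energy in electronic energy between the minima at the two ends of the path at ωB97M-V/def2-TZVP//B3LYP-D3(BJ)/def2-SVP in the gas phase.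

B: The geometry's level has a 5.6 kcal/mol reaction energy in electronic energy between the minima at the two ends of the path at B3LYP-D3(BJ)/def2-SVP in the gas phase.

A: The step also has a 5.2 kcal/mol reaction energy in electronic energy between the separate, relaxed molecules of the two sides at ωB97M-V/def2-TZVP//B3LYP-D3(BJ)/def2-SVP in the gas phase.

B: The blind forecast of -20.0 kcal/mol for the reaction energy in electronic energy between the separate, relaxed molecules of the two sides at ωB97M-V/def2-TZVP//B3LYP-D3(BJ)/def2-SVP in the gas phase came out 25.2 kcal/mol too low.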